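Student: If I keep one saddle point and only change the level of theory, how different does the barrier look?

Tutor: The bonds to make are the ones that `C/[CH:7]=[CH:9]/[CH:8]=[CH2:4].CC(C)C(=O)[CH:5]=[CH2:6]>>CC(C)C(=O)[C@H:5]1[C@H:7](C)[CH:9]=[CH:8][CH2:4][CH2:6]1` draws: C4-C6 and C7-C5. C6-C5 drops to a single bond. C4-C8 drops to a single bond, C9-C7 drops to a single bond, and C8-C9 rises to a double bond. C5 carries the carbonyl group and C7 carries the methyl group. As drawn, from left to right, this step is a Diels-Alder reaction.

Now to the structures behind your question. The saddle point and the minima on both sides were optimised at B3LYP-D3(BJ)/def2-SVP in gas phase. At that saddle point the reacting atoms form a ring of six atoms, and its shape is exo, with the carbonyl group s-cis to the C6-C5 double bond. Every other level below is a single point on those same structures.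

That leaves two questions open. How high is the barrier at the geometry's own level, and what does the reaction energy come to there? And how large is the shift at each other level?

Unless something else is named, barriers are counted from the separated molecules and given in electronic energy, in the gas phase, at B3LYP-D3(BJ)/def2-SVP. For the step above, the calculation gives a barrier of 8.8 kcal/mol in electronic energy above the separated molecules at B3LYP-D3(BJ)/def2-SVP in the gas phase. Across the whole step stands a reaction energy that comes to -43.9 kcal/mol in electronic energy between the separate, relaxed molecules of the two sides at B3LYP-D3(BJ)/def2-SVP in the gas phase.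

Let us go through the other levels by name, beginning with the one that shares its functional's name with the geometry's own. On the same structures we now have a barrier of 18.3 kcal/mol in electronic energy above the separated molecules at B3LYP/6-31G(d)//B3LYP-D3(BJ)/def2-SVP in the gas phase. The two sides of the step are separated by a reaction energy that comes to -34.6 kcal/mol in electronic energy between the separate, relaxed molecules of the two sides at B3LYP/6-31G(d)//B3LYP-D3(BJ)/def2-SVP in the gas phase. As for the shift, going from B3LYP-D3(BJ)/def2-SVP to B3LYP/6-31G(d)//B3LYP-D3(BJ)/def2-SVP, in electronic energy in the gas phase, raises the barrier, counted from the separated molecules, by 9.5 kcal/mol.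

Next, take a different functional on the basis set of the geometry's own level. Here the saddle point comes out with a barrier of 6.8 kcal/mol in electronic energy above the separated molecules at PBE0-D3(BJ)/def2-SVP//B3LYP-D3(BJ)/def2-SVP in the gas phase. The two sides are separated by a reaction energy that comes to -54.0 kcal/mol in electronic energy between the separate, relaxed molecules of the two sides at PBE0-D3(BJ)/def2-SVP//B3LYP-D3(BJ)/def2-SVP in the gas phase. As for the shift, going from B3LYP-D3(BJ)/def2-SVP to PBE0-D3(BJ)/def2-SVP//B3LYP-D3(BJ)/def2-SVP, in electronic energy in the gas phase, lowers the barrier, counted from the separated molecules, by 2.0 kcal/mol.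

A third functional follows, on that basis set again. The saddle point now carries a barrier of 12.6 kcal/mol in electronic energy above the separated molecules at ωB97X-D/def2-SVP//B3LYP-D3(BJ)/def2-SVP in the gas phase. Between the two sides we find a reaction energy that comes to -52.0 kcal/mol in electronic energy between the separate, relaxed molecules of the two sides at ωB97X-D/def2-SVP//B3LYP-D3(BJ)/def2-SVP in the gas phase. Set against the starting number, going from B3LYP-D3(BJ)/def2-SVP to ωB97X-D/def2-SVP//B3LYP-D3(BJ)/def2-SVP, in electronic energy in the gas phase, raises the barrier, counted from the separated molecules, by 3.8 kcal/mol.

Now keep that functional and change the basis set. The same saddle point has a barrier of 15.5 kcal/mol in electronic energy above the separated molecules at ωB97X-D/def2-TZVP//B3LYP-D3(BJ)/def2-SVP in the gas phase. For the whole step there is a reaction energy that comes to -45.6 kcal/mol in electronic energy between the separate, relaxed molecules of the two sides at ωB97X-D/def2-TZVP//B3LYP-D3(BJ)/def2-SVP in the gas phase. Set against the starting number, going from B3LYP-D3(BJ)/def2-SVP to ωB97X-D/def2-TZVP//B3LYP-D3(BJ)/def2-SVP, in electronic energy in the gas phase, raises the barrier, counted from the separated molecules, by 6.7 kcal/mol.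

One functional remains, on that same basis set. The saddle point here has a barrier of 16.1 kcal/mol in electronic energy above the separated molecules at ωB97M-V/def2-TZVP//B3LYP-D3(BJ)/def2-SVP in the gas phase. For the whole step we reach a reaction energy that comes to -45.9 kcal/mol in electronic energy between the separate, relaxed molecules of the two sides at ωB97M-V/def2-TZVP//B3LYP-D3(BJ)/def2-SVP in the gas phase. Set against the starting number, going from B3LYP-D3(BJ)/def2-SVP to ωB97M-V/def2-TZVP//B3LYP-D3(BJ)/def2-SVP, in electronic energy in the gas phase, raises the barrier, counted from the separated molecules, by 7.3 kcal/mol.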